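`Brc1ccc([C@H:4]2[CH:3]=[CH:7][CH2:1]2)cc1>>Brc1ccc(/[CH:4]=[CH:3]/[CH:7]=[CH2:1])cc1`

`c1ccc(C[C@H:4]2[CH:3]=[CH:7][CH2:1]2)cc1>>c1ccc(C/[CH:4]=[CH:3]/[CH:7]=[CH2:1])cc1`

Read from left to right, both reactions drawn here are of one class: each is an electrocyclic ring opening of a cyclobutene.

In both reactions the reactant holds a four-membered carbon ring of C4, C3, C7 and C1, with a double bond between C3 and C7, a methylene carbon at C1 and one hydrogen on C4. The same bonds change in both. The ring bond C4-C1 breaks, and no bond forms between atoms that were unbonded in the reactant. C3-C7 drops to a single bond, while C4-C3 and C7-C1 each rise to a double bond. The ring thereby opens to a chain that runs C4, C3, C7, C1. The one group that is changed stands on C4, an atom that loses a ring bond. In the 4-bromophenyl member, C4 carries a benzene ring directly, with a bromine atom para to the point of attachment. In the benzyl member, C4 carries a methylene carbon, and that carbon bears an unsubstituted phenyl ring, one atom away from C4. Each product is an open-chain diene with a terminal methylene at C1, drawn with the group and C7 trans across C4-C3. In the 4-bromophenyl member's product the aryl ring sits directly on the diene; in the benzyl member's product the methylene carbon stands between the two.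

All barriers here come from one level, B3LYP-D3(BJ)/def2-SVP, in the gas phase; at 1.0 kcal/mol or less a gap counts as too close to call; both kinds of energy are computed on one set of geometries, optimised at B3LYP-D3(BJ)/def2-SVP, with the harmonic frequencies from there; either member's barrier starts from the reactant at its lowest located minimum; zero-point-corrected means that the zero-point energy of the harmonic vibrations is added to the electronic energy. In electronic energy the barrier is 27.3 kcal/mol for the 4-bromophenyl member and 33.4 kcal/mol for the benzyl member; the 4-bromophenyl member's is the lower by 6.1 kcal/mol. In the zero-point-corrected energy the calculation gives 25.7 kcal/mol for the 4-bromophenyl member and 31.4 kcal/mol for the benzyl member: the 4-bromophenyl member has the lower barrier, by 5.7 kcal/mol. The change from electronic energy to the zero-point-corrected energy moves the 4-bromophenyl member's barrier by -1.6 kcal/mol and the benzyl member's by -2.0 kcal/mol; the gap, the benzyl member's barrier less the 4-bromophenyl member's, goes from +6.1 kcal/mol to +5.7 kcal/mol: a move of 0.4 kcal/mol. Among 177 counted pairs that 120 reactions of the class form, by size, the median move is 1.8 kcal/mol for a barrier and 0.1 kcal/mol for a gap, and eight gaps of ten move by 0.3 kcal/mol or less; of the 110 pairs whose gap is called in electronic energy, the order in the zero-point-corrected energy is the same in 109, the reverse in none and too close to call in 1; this pair is one of those counted. If a further pair of this class is in question, take the gap in electronic energy as the estimate of the gap in the zero-point-corrected energy, usually to within 0.3 kcal/mol; the barriers themselves move at least twice as far: 1.8 kcal/mol in the median against 0.1 kcal/mol; none of these numbers says how accurate the harmonic treatment is. Worked on this pair: a move of 0.4 kcal/mol, beyond the allowance of 0.3 kcal/mol; and the order stands: the lower barrier is the 4-bromophenyl member's in electronic energy and in the zero-point-corrected energy.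

How often such an estimate holds was counted on some computed cases of the class; for further cases it may hold less often.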